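`C[C:1](=[S:4])[O:2][c:6]1ccc(-c2c(F)c(F)c(F)c(F)c2F)cc1`

Notes to self on one step. A methyl group sits on C1 and a substituted benzene ring sits on O2 through its carbon C6, and the whole reaction as drawn is `C[C:1](=[S:4])[O:2][c:6]1ccc(-c2c(F)c(F)c(F)c(F)c2F)cc1>>C[C:1]([S:4][c:6]1ccc(-c2c(F)c(F)c(F)c(F)c2F)cc1)=[O:2]`. The step drawn here, read from left to right, is a 1,3 shift of an aryl group from oxygen to sulfur in O-aryl thiono compounds.

Left side: a thiono ester of acetic acid. C1 is double-bonded to S4 and single-bonded to O2, and S4 has no other partner. O2 bridges C1 and C6. The two ring neighbours of C6 are carbons that each bear a hydrogen. Para to C6, the benzene ring carries a pentafluorophenyl group, attached by a single carbon-carbon bond between the two rings, with fluorine on all five open positions of that second ring.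

Right side: a thiol ester of acetic acid, an isomer of the left side. Its carbonyl group is made of C1 and O2, O2 is terminal, and S4 bridges C1 and the benzene ring. New on this side is C6-S4. Gone is C6-O2. O2-C1 rises to a double bond, and C1-S4 drops to a single bond. No atom on either side carries a formal charge.

The geometries come from B3LYP-D3(BJ)/def2-SVP and stay the same at both levels; each reaction energy is taken between the reactant and the product, each at its lowest located minimum; electronic energies in the gas phase are used throughout. This step's reaction energy reads -11.0 kcal/mol at B3LYP-D3(BJ)/def2-SVP and -12.0 kcal/mol at ωB97M-V/def2-TZVP, a shift of -1.0 kcal/mol. For this class (253 counted steps), the median shift is -1.4 kcal/mol and eight of ten fall between -1.9 kcal/mol and -1.0 kcal/mol; among those counted, this step lies at the upper end of that span. For a further step in this class, take 1.4 kcal/mol off its reaction energy at B3LYP-D3(BJ)/def2-SVP to estimate the one at ωB97M-V/def2-TZVP, with a margin of 0.5 kcal/mol (how far that span reaches from its median); the margin is on the shift between the two levels alone, not on how accurate either level is. For this step the rule yields -11.0 kcal/mol less 1.4 kcal/mol, that is -12.4 kcal/mol; the value computed at ωB97M-V/def2-TZVP is -12.0 kcal/mol; the difference, 0.4 kcal/mol, is inside the margin; the rule aside, 1.0 kcal/mol separates the value at B3LYP-D3(BJ)/def2-SVP from the value at ωB97M-V/def2-TZVP.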